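A: Start with what the forecaster had in hand: the drawn structures, the list of bonds that change, the method and the medium. It had no energy, no length and no bond order from the calculation. The acid is `C#CCC(=O)O`, with labels `C#[C:3][CH2:9][C:2](=O)[OH:7]`.

B: And the products?

A: The pair `[CH2:9]=[C:2]=O` and `C#[C:3][OH:7]`. The hydroxyl oxygen O7 sits on the carboxyl carbon C2. The methylene carbon C9 links C2 to the alkyne carbon C3. In the step O7-C3 forms, while C9-C3 breaks and C2-O7 breaks. The reacting atoms C2, O7, C3 and C9 make up a ring of four atoms at the transition state.

B: So the hydroxyl group moves from C2 to C3 and the chain comes apart. What did the forecaster make of that?

A: The forecaster reasoned that a shift across four centres is poorly matched in its orbitals. It thought that O7 would have to be partly bonded to both carbons on the way. In the forecaster's view C3 should be a poor place for an attack of this kind. The forecaster judged both products to be high in energy, and it expected the barrier to lie above that climb.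

B: And the look of the saddle point?

A: The forecaster argued that a step with such costly products should have a transition state like the products, a late one. It expected C9-C3 to be stretched a good way already. It pictured the new bond from O7 to C3 as about midway in its making.

B: Then to the geometry. Where does the oxygen stand between its two carbons?

A: In the reactant the optimised structure has a C2-O7 distance of 1.34 Å at the reactant end of the path. At the saddle point it shows a C2-O7 distance of 1.88 Å at the transition state. The new contact comes out as an O7-C3 distance of 1.48 Å. On that length, the forecast of 1.85 Å for O7-C3 was 0.37 Å too long.

B: What is the end value of that bond?

A: The alkynol has an O7-C3 distance of 1.30 Å at the product end of the path.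

B: Now the carbon-carbon bond that has to go.

A: It starts from a C9-C3 distance of 1.46 Å at the reactant end of the path, and the saddle point has a C9-C3 distance of 1.56 Å at the transition state. The forecast of 1.98 Å for C9-C3 was 0.42 Å too long.

B: Lengths are one measure. How far have the bonds come by bond order?

A: A word on the scheme: bond orders are Wiberg bond orders in the IAO basis and charges are IAO charges, at B3LYP-D3(BJ)/def2-SVP. By that count O7-C3 has made 67% of its change in bond order at the transition state, and C2-O7 has made 66% of its change in bond order. For the third bond, C9-C3 has made 18% of its change in bond order.

B: Does the calculation rank them?

A: It does for C9-C3 against each of the other two: at the transition state, C9-C3 is less advanced than O7-C3, and at the transition state, C9-C3 is less advanced than C2-O7. The two breaking bonds can be set side by side, and the bond order of C2-O7 at the transition state, 0.38, is smaller than that of C9-C3, 0.87.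

B: What does the motion at the saddle point consist of?

A: The structure has a single imaginary frequency of 406i cm-1. Within that mode C2-O7 makes up 84% of the stretching of the three forming and breaking bonds in the imaginary mode, and C9-C3 makes up 3% of the stretching of the three forming and breaking bonds in the imaginary mode.

B: And the path as a whole?

A: Followed from end to end, the path runs in two stages through a single transition state, with no minimum between them. In sequence, along the path O7-C3 changes before C9-C3, and along the path C2-O7 changes before C9-C3.

B: Do the charges on the ring atoms move on the way up?

A: For O7 the calculation has a charge of -0.45 e on O7 at the reactant end of the path and a charge of -0.45 e on O7 at the transition state. For C3 it has a charge of -0.03 e on C3 at the reactant end of the path and a charge of 0.06 e on C3 at the transition state.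

B: Then where on the path does the saddle point lie?

A: Averaged over the bonds, the three forming and breaking bonds have made 50% of their change in bond order on average, and the structure has a synchronicity of 0.68 at the transition state. As to its position, the blind forecast that the transition state would be late does not hold: this is a central transition state.

B: That leaves the energies. What is the convention?

A: Here energies are given in electronic energy at M06-2X/def2-TZVP//B3LYP-D3(BJ)/def2-SVP in the gas phase, unless something else is named, and a barrier is counted from the minimum at the reactant end of the path. The products end of the path gives a reaction energy in electronic energy between the minima at the two ends of the path at M06-2X/def2-TZVP//B3LYP-D3(BJ)/def2-SVP in the gas phase that comes to 45.9 kcal/mol.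

B: And the height of the saddle point?

A: The calculation finds a barrier in electronic energy above the minimum at the reactant end of the path at M06-2X/def2-TZVP//B3LYP-D3(BJ)/def2-SVP in the gas phase that comes to 94.1 kcal/mol. For this height, the blind forecast of 78.0 kcal/mol for the barrier in electronic energy above the minimum at the reactant end of the path at M06-2X/def2-TZVP//B3LYP-D3(BJ)/def2-SVP in the gas phase was 16.1 kcal/mol too low.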